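How high is the barrier for this step? I start with the drawing. `[Au+:6]<-1(<-[C:2]2N(C=CN2c2c(cccc2C(C)C)C(C)C)c2c(cccc2C(C)C)C(C)C)<-[C:3](c2c(C)ccc([C@H](CC[C@H]3[O:5]C3)C)c2[OH:7])#[C:1]1C>>[Au:6](<-[C:2]1N(c2c(cccc2C(C)C)C(C)C)C=CN1c1c(cccc1C(C)C)C(C)C)[c:3]1c2c([oH+:7][c:1]1C)c([C@@H](C)CC[C@@H]1C[O:5]1)ccc2C`. Au6 holds C2 and, side-on, the alkyne C3-C1. The ligands of Au6 at the start include a bis(diisopropylphenyl) imidazolylidene carbene. C1 bears a methyl group, and C3 sits on an aryl ring. That ring also carries O7, with H7 on it, and a side chain that ends in an epoxide holding O5. What happens here is the attack of an ortho heteroatom on an aryl alkyne bound to gold. By the drawing, C1-O7 forms, and Au6-C1 breaks. Both energies and geometries come from a neural network potential, OrbMol v2. I take the forecast first.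

The forecaster saw the drawing, the kind of step, the method and a note on the starting form, and no number. The forecaster took the carbene for a strong donor that held gold linear and left the alkyne only moderately electrophilic, though the single positive charge still activated it. It judged O7 a modest nucleophile, its lone pair partly shared with the ring, and it saw a strained closure with the alkyne bending inward. It reasoned that the methyl group helped C1 bear positive charge at the price of slight hindrance, and it judged the epoxide side chain a spectator. No proton left in this step, so the forecaster pictured a strained oxonium with the proton still on O7, which cost much of the gain from the new bond and the aromatic furan ring. The strong bond from gold to C3 and the electron-rich vinyl gold unit offset part of that cost, and it settled on a mildly exergonic step with a moderate barrier. From a weak nucleophile and a near-neutral step, it expected a roughly central saddle point, with gold slipped toward C3.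

OrbMol v2 imitates ωB97M-V/def2-TZVPD; a small network trained at this level on like steps corrected the electronic energies. The system is a cation with one charge, taken without a counterion. Values are gas-phase electronic energy, measured from the first minimum. I get a 15.5 kcal/mol barrier. A single initial conformer stands behind the barrier. For the barrier the forecast stood at 13.0 kcal/mol, 2.5 kcal/mol too low. The step ends 8.7 kcal/mol above its start. On the end minus the start the forecaster gave -3.0 kcal/mol, which is 11.7 kcal/mol too low. I also note 6.8 kcal/mol for the reverse step. I check the geometry next. At the saddle point C1-O7 is 1.93 Å, after the step 1.48 Å. The guess of 2.00 Å for C1-O7 in the transition state proved 0.07 Å too long. Au6-C1 passes from 2.22 Å through 2.79 Å at the saddle point to 2.99 Å. For Au6-C1 at the saddle the forecast stood at 2.75 Å, 0.04 Å too short. The other contacts on gold come after that. Au6-C3 reads 2.07 Å at the saddle, against 2.27 Å before the step and 2.04 Å after the step. Au6-C2 is 2.03 Å before the step, 2.03 Å at the saddle and 2.04 Å after the step. C3-C1 goes from 1.23 Å before the step to 1.28 Å at the saddle and to 1.33 Å after the step. Before the step the angle Au6-C3-C1 is 72°, at the saddle point 111°, after the step 123°. At the transition state the angle C2-Au6-C3 is 176°, after the step 177°. I take one last look at the side chain. At the saddle point H7···O5 comes to 1.6 Å; it is 1.8 Å before the step and 1.4 Å after the step. The guess that the epoxide side chain was a spectator did not hold here, as this hydrogen bond tightens through the step. The earlier and later steps of the cycle were left out.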